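Before trusting any barrier, ask what can be read from the drawing alone. The step as drawn is `C[C:9]#[N+:3][N-:7]c1ccccc1.[CH:2]#[CH:6]>>C[c:9]1[n:3][n:7](-c2ccccc2)[cH:6][cH:2]1`. In the left-hand molecule the methyl group sits on C9 and the phenyl group on N7. N3 stands between them with a positive formal charge, and N7 carries a negative one. C9 and N3 are joined by a triple bond as drawn. The other partner is bare: C2 and C6 share a triple bond and bear hydrogen alone. Two new bonds must form, C9-C2 and N7-C6. The product holds a five-membered ring that carries the methyl group and the phenyl group.

As drawn, from left to right, this step is a 1,3-dipolar cycloaddition of a nitrile imine to an alkyne.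

What has to be known before a single number means anything? How high is the saddle point, and above what? Does the figure move when the starting point moves? Does it move when the method changes while the structures stay put?

Terms come before figures: energies are given in electronic energy at ωB97M-V/def2-TZVP//B3LYP-D3(BJ)/def2-SVP in the gas phase and a barrier is counted from the separated molecules, unless something else is named. For the two molecules apart, the calculation finds a barrier that comes to 6.8 kcal/mol in electronic energy above the separated molecules at ωB97M-V/def2-TZVP//B3LYP-D3(BJ)/def2-SVP in the gas phase.

Is that the sole honest starting point? The path has a minimum at its reactant end, the complex of the two partners, and that minimum deserves its own count. The same saddle point carries a barrier that comes to 11.4 kcal/mol in electronic energy above the complex of the two partners at ωB97M-V/def2-TZVP//B3LYP-D3(BJ)/def2-SVP in the gas phase.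

And at the level on which the structures were optimised, how far apart do the two zeros lie? Counted from the complex of the two partners the barrier in electronic energy at B3LYP-D3(BJ)/def2-SVP in the gas phase is 6.0 kcal/mol higher than counted from the separated molecules. One caution: in a basis of this size each partner borrows the other's basis functions once the two are close, which lowers the complex and the transition state by a few kcal/mol against the separated molecules (basis-set superposition).

Now a different doubt, with the starting point held at the separated molecules. What happens to the figure when the structures stay and the method alone is exchanged? With the saddle point and the minima on both sides kept as optimised at B3LYP-D3(BJ)/def2-SVP, the barrier in electronic energy above the separated molecules in the gas phase comes to 3.7 kcal/mol at B3LYP-D3(BJ)/def2-SVP, 7.2 kcal/mol at B3LYP/6-31G(d), 2.2 kcal/mol at B3LYP-D3(BJ)/6-31G(d), 4.5 kcal/mol at PBE0-D3(BJ)/def2-TZVP and 6.8 kcal/mol at ωB97M-V/def2-TZVP.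

How large is each step away from the level of the geometry? Take the pairs one at a time. From B3LYP-D3(BJ)/def2-SVP to B3LYP/6-31G(d)//B3LYP-D3(BJ)/def2-SVP the barrier, counted from the separated molecules, rises by 3.5 kcal/mol; both barriers are in electronic energy in the gas phase. Next comes the second pair: from B3LYP-D3(BJ)/def2-SVP to B3LYP-D3(BJ)/6-31G(d)//B3LYP-D3(BJ)/def2-SVP the barrier, counted from the separated molecules, falls by 1.5 kcal/mol; both barriers are in electronic energy in the gas phase. The third pair remains: from B3LYP-D3(BJ)/def2-SVP to PBE0-D3(BJ)/def2-TZVP//B3LYP-D3(BJ)/def2-SVP the barrier, counted from the separated molecules, moves by 0.8 kcal/mol: the two values count as about the same; both barriers are in electronic energy in the gas phase.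

One question is left: where does the step lead once the ring has closed?

The path ends with a -106.2 kcal/mol reaction energy in electronic energy between the minima at the two ends of the path at ωB97M-V/def2-TZVP//B3LYP-D3(BJ)/def2-SVP in the gas phase. It also shows a -103.0 kcal/mol reaction energy in electronic energy between the minima at the two ends of the path at B3LYP-D3(BJ)/def2-SVP in the gas phase.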